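`C[Si](C)(C)[C@H:2]1[CH:3]=[CH:7][O:4]1>>C[Si](C)(C)/[CH:2]=[CH:3]\[CH:7]=[O:4]`

`N#Cc1cccc([C@@H:2]2[CH:3]=[CH:7][O:4]2)c1>>N#Cc1cccc(/[CH:2]=[CH:3]\[CH:7]=[O:4])c1`

Read from left to right, both reactions drawn here are of one class: each is a four-electron ring opening of a 2H-oxete.

Both reactions start from the same four-membered ring, built from C2, C3, C7 and O4. C2 carries one hydrogen and the varied group and is bonded to C3 and O4; C3 and C7 share the double bond of the ring; C7 is bonded to O4, completing the ring. In the trimethylsilyl member and the 3-cyanophenyl member alike, O4-C2 breaks and no bond forms. C3-C2 rises to a double bond, O4-C7 rises to a double bond, and C7-C3 drops to a single bond. The one group that is changed stands on C2, an atom of the bond that breaks. In the trimethylsilyl member it is a silicon atom bearing three methyl groups, with the silicon bonded directly to C2. In the 3-cyanophenyl member it is a benzene ring bonded to C2 through one ring carbon, with a cyano group in the meta position, away from the reacting atoms. Each product is an open-chain unsaturated aldehyde: C7 is the aldehyde carbon, O4 its oxygen, and the group on C2 and the aldehyde carbon C7 are drawn cis across C2-C3.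

No lower barrier is named where the two lie within 1.0 kcal/mol; the energies in both media rest on the geometries optimised in the gas phase; a barrier means, for both members, the height above the reactant at its lowest located minimum; all barriers here are electronic energies from one level, B3LYP-D3(BJ)/def2-SVP. The trimethylsilyl member's barrier stands at 23.8 kcal/mol and the 3-cyanophenyl member's at 24.9 kcal/mol in the gas phase: the trimethylsilyl member has the lower barrier, by 1.1 kcal/mol. In a conductor-like polarizable continuum model of acetonitrile the barrier is 23.1 kcal/mol for the trimethylsilyl member and 23.1 kcal/mol for the 3-cyanophenyl member: the two are the same to the tenth, too close to call. Going from the gas phase to the conductor-like model of acetonitrile, the barrier of the trimethylsilyl member moves by -0.7 kcal/mol, that of the 3-cyanophenyl member by -1.8 kcal/mol; the 3-cyanophenyl member's barrier less the trimethylsilyl member's makes a gap of +1.1 kcal/mol before the change and of 0.0 kcal/mol after, a move of 1.1 kcal/mol. Across 368 counted pairs of 264 reactions in this class, a single barrier moves by a median of 1.8 kcal/mol, the gap of a pair by a median of 0.4 kcal/mol, signs left aside; eight of ten gaps stay within 0.9 kcal/mol; among the 296 pairs with a called gap in the gas phase the order is the same in the conductor-like model of acetonitrile for 287, the other way round for none and too close to call for 9; the count takes in this pair too. Turning to a further pair of the class, the gap in the conductor-like model of acetonitrile is usually found within 0.9 kcal/mol of the gap in the gas phase; the barriers themselves move at least twice as far: 1.8 kcal/mol in the median against 0.4 kcal/mol; how true the continuum model is lies outside these numbers. With 1.1 kcal/mol, the move of this pair's gap lies beyond the allowance of 0.9 kcal/mol; the order of the two is called in the gas phase and too close to call in the conductor-like model of acetonitrile.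

How often such an estimate holds was counted on some computed cases of the class; for further cases it may hold less often.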